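On seeing `C[C:3](=[C:1](N)N)[C:8](C)(C)[NH2:2]` beside `C[C:8](C)=[C:3](C)[C:1](N)(N)[NH2:2]`, the forecaster thought of an amino group that would hop from one end of a three-carbon chain to the other. The drawn structures show the bookkeeping. C8-N2 breaks and C1-N2 forms. C1-C3 drops to a single bond, and C8-C3 rises to a double bond. The reacting atoms C1, C3, C8 and N2 close a ring of four atoms at the transition state.

How high would such a hop be? The forecaster argued that a shift across three atoms should be costly. It reasoned that the loosening of the bond at C8 would put positive charge on the carbon chain, and that the two amino groups on C1 would take up that charge. The forecaster expected this help to bring the cost down, but it thought that separating charge without a surrounding medium would still be expensive. It reasoned as well that C1 would resist the incoming lone pair, and that the two methyl groups on C8 would ease the departure.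

How long would the two changing bonds be? The forecaster expected the departure from C8 to be the easy part and the arrival at C1 to trail it. Both distances should therefore be stretched, the breaking one a little further than the forming one.

Where on the path would the saddle point sit? The forecaster judged the two ends to be of roughly equal energy, so it expected a central transition state.

What has to be known to begin with is whether the located structure is a proper saddle point. The optimised geometry has a single imaginary frequency of 548i cm-1.

Next, the forming bond. What separation remains between C1 and N2? The saddle point shows a C1-N2 distance of 1.64 Å at the transition state. On this distance, the forecast of 2.05 Å for C1-N2 was 0.41 Å too long. For scale, the finished bond has a C1-N2 distance of 1.47 Å at the product end of the path.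

Then the breaking bond. It starts from a C8-N2 distance of 1.48 Å at the reactant end of the path. At the top of the path the calculation finds a C8-N2 distance of 1.80 Å at the transition state. The forecast of 2.15 Å for C8-N2 was 0.35 Å too long.

Lengths alone leave open how much bonding is present, and that question needs a definition: by bond order is meant the Wiberg bond order in the IAO basis, by charge the IAO charge, at B3LYP-D3(BJ)/def2-SVP. By that measure, C1-N2 stands at 75% of its change in bond order at the transition state, and C8-N2 stands at 39% of its change in bond order. The forecaster's guess that the forming bond would trail the breaking one does not hold. Which of the two moves in the imaginary mode? In that vibration C8-N2 makes up 90% of the stretching of the two forming and breaking bonds in the imaginary mode. What of the pair as a whole? Here on average the two forming and breaking bonds stand at 57% of their change in bond order at the transition state. As to the place of the saddle point on the path, the blind forecast that the transition state would be central holds: this is a central transition state.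

What remains is the energy, and an energy needs a convention: barriers are counted from the minimum at the reactant end of the path; unless something else is named they are given in electronic energy, in the gas phase, at M06-2X/def2-TZVP//B3LYP-D3(BJ)/def2-SVP. How do the two ends compare? The computed path comes with an 11.1 kcal/mol reaction energy in electronic energy between the minima at the two ends of the path at M06-2X/def2-TZVP//B3LYP-D3(BJ)/def2-SVP in the gas phase. At this level the product end lies higher than the forecaster's guess of roughly equal energies had put it. How high is the climb? The four-membered saddle point carries a barrier of 75.8 kcal/mol in electronic energy above the minimum at the reactant end of the path at M06-2X/def2-TZVP//B3LYP-D3(BJ)/def2-SVP in the gas phase. For the height, the blind forecast of 41.0 kcal/mol for the barrier in electronic energy above the minimum at the reactant end of the path at M06-2X/def2-TZVP//B3LYP-D3(BJ)/def2-SVP in the gas phase was 34.8 kcal/mol too low.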